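Start with what sits on the reacting atoms in `COC(=O)[c:3]1c(=O)o[cH:8][cH:4][cH:1]1.C/[CH:6]=[CH:9]/Cl>>COC(=O)[C@@:3]12C(=O)O[C@@H:8]([CH:4]=[CH:1]1)[C@H:9](Cl)[C@H:6]2C`: C3 carries a methyl ester group and is bonded to the ring carbonyl carbon, C8 carries one hydrogen and is bonded to the ring oxygen, C6 carries a methyl group and one hydrogen, and C9 carries a chlorine and one hydrogen. As drawn, from left to right, this step is a Diels-Alder reaction of a 2-pyrone with an alkene. Two molecules stand on the left. The pyrone is a six-membered ring of five carbons and one oxygen; written with localised bonds, it has double bonds at C3-C1 and C4-C8, with the single bond C1-C4 between them. The alkene is a chain of three carbons with its double bond at C6-C9, and the methyl group and the chlorine are trans across that bond as drawn. One molecule stands on the right, a bridged bicycle with C3 and C8 as its bridgeheads. Three bridges of two atoms each join them: the carbonyl carbon with the ring oxygen, C1 with C4, and C6 with C9. Two bonds are new on the product side. C3-C6 forms, which joins the carbon bearing the ester group to the carbon bearing the methyl group. C8-C9 forms, which joins the carbon bearing the ring oxygen to the carbon bearing the chlorine. No pair of atoms bonded on the left comes apart on the right. C3-C1, C4-C8 and C6-C9 each drop to a single bond, and C1-C4 rises to a double bond. In the product as drawn, C3, C6, C8 and C9 are all stereocentres. A reaction energy is the difference between the separate, relaxed molecules of the two sides; one set of geometries, optimised at B3LYP-D3(BJ)/def2-SVP, serves both levels; electronic energies in the gas phase are used throughout. From M06-2X/def2-TZVP to ωB97M-V/def2-TZVP this step's reaction energy goes from -26.9 kcal/mol to -31.5 kcal/mol; the shift is -4.6 kcal/mol. Among the 317 steps counted for this class, the shift has its median at -4.1 kcal/mol; -4.7 kcal/mol to -3.5 kcal/mol holds eight of ten; this step is among those counted and lies inside that span. On a further step of the class, take 4.1 kcal/mol off its reaction energy at M06-2X/def2-TZVP to estimate the one at ωB97M-V/def2-TZVP; 0.6 kcal/mol is the margin (how far that span reaches from its median); it is the shift's spread that the margin measures: how near either level comes to the true value is another matter. Worked on this step, -26.9 kcal/mol less 4.1 kcal/mol makes -31.0 kcal/mol; at ωB97M-V/def2-TZVP the calculation gives -31.5 kcal/mol; the difference, 0.5 kcal/mol, is inside the margin.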